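In `CCC[N-:3]/[N+:4](C)=[N:9]/C` the end nitrogen N3 bears a propyl group and the formal negative charge, the central N4 bears a methyl group and the formal positive charge, and N9, joined to N4 by a double bond, bears a methyl group. In `C[C:1]#[CH:6]` the triple bond joins C1, which bears a methyl group, to C6, which bears a hydrogen. The step as drawn is `CCC[N-:3]/[N+:4](C)=[N:9]/C.C[C:1]#[CH:6]>>CCC[N:3]1[N:4](C)[N:9](C)[CH:6]=[C:1]1C`. As drawn, from left to right, this step is a 1,3-dipolar cycloaddition of an azimine to an alkyne. Two new bonds form, N3-C1 and N9-C6. The product holds a ring of five atoms, with three nitrogens in a row and a double bond between C1 and C6.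

The forecaster reasoned that the propyl and methyl groups on the nitrogens would push electron density into the chain. It thought that the plain alkyne would offer no especially favourable orbital match. It expected the barrier to be set mainly by the cost of bending the alkyne and pyramidalizing the nitrogen termini. It judged that cost modest for so reactive a type of dipole. The forecaster assumed that the propyl group meeting the methyl group on C1 would nudge the barrier up a little.

For the reaction energy, the forecaster reasoned that the new carbon-nitrogen bonds would outweigh the pi bonds consumed. It thought that lone pair repulsion and weak nitrogen-nitrogen single bonds in the ring would temper that release. It assumed that the delocalized charge of the dipole would be lost on cyclization and that the step would end clearly but not extremely downhill.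

The barrier of one saddle point can be quoted in several ways. The setting, unless another is named: electronic energy, ωB97M-V/def2-TZVP//B3LYP-D3(BJ)/def2-SVP, the gas phase, with a barrier measured from the separated molecules. The calculation arrives at a 19.9 kcal/mol barrier at ωB97M-V/def2-TZVP//B3LYP-D3(BJ)/def2-SVP in the gas phase, in electronic energy, above the separated molecules. The blind forecast of 14.0 kcal/mol for the barrier in electronic energy above the separated molecules at ωB97M-V/def2-TZVP//B3LYP-D3(BJ)/def2-SVP in the gas phase lies 5.9 kcal/mol under the calculated value.

Turning to the level of theory, one set of structures, the saddle point and the minima on both sides as optimised at B3LYP-D3(BJ)/def2-SVP, gives a barrier in electronic energy above the separated molecules in the gas phase of 15.5 kcal/mol at B3LYP-D3(BJ)/def2-SVP, 22.5 kcal/mol at B3LYP/6-31G(d), 16.2 kcal/mol at M06-2X/6-31G(d), 20.5 kcal/mol at M06-2X/def2-TZVP and 19.9 kcal/mol at ωB97M-V/def2-TZVP. In electronic energy in the gas phase, the change from B3LYP-D3(BJ)/def2-SVP to B3LYP/6-31G(d)//B3LYP-D3(BJ)/def2-SVP raises the barrier, counted from the separated molecules, by 7.0 kcal/mol. Next, in electronic energy in the gas phase, the change from B3LYP-D3(BJ)/def2-SVP to M06-2X/6-31G(d)//B3LYP-D3(BJ)/def2-SVP moves the barrier, counted from the separated molecules, by 0.7 kcal/mol: the two values count as about the same. Finally, in electronic energy in the gas phase, the change from B3LYP-D3(BJ)/def2-SVP to M06-2X/def2-TZVP//B3LYP-D3(BJ)/def2-SVP raises the barrier, counted from the separated molecules, by 5.0 kcal/mol.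

The path ends with a -42.7 kcal/mol reaction energy at ωB97M-V/def2-TZVP//B3LYP-D3(BJ)/def2-SVP in the gas phase, in electronic energy, between the minima at the two ends of the path. Its counterpart is a -41.0 kcal/mol reaction energy at B3LYP-D3(BJ)/def2-SVP in the gas phase, in electronic energy, between the minima at the two ends of the path. The step also carries a -53.5 kcal/mol reaction energy at ωB97M-V/def2-TZVP//B3LYP-D3(BJ)/def2-SVP in the gas phase, in electronic energy, between the separate, relaxed molecules of the two sides. The blind forecast of -42.0 kcal/mol for the reaction energy in electronic energy between the separate, relaxed molecules of the two sides at ωB97M-V/def2-TZVP//B3LYP-D3(BJ)/def2-SVP in the gas phase lies 11.5 kcal/mol over the calculated value.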